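`CC(C)[C@@H:9]1[CH2:2][CH:6]=[N:1]1`

Four bonds have to change, C2-C9, C2-C6, N1-C9 and C6-N1, in the reaction `CC(C)[C@@H:9]1[CH2:2][CH:6]=[N:1]1>>CC(C)/[CH:9]=[N:1]\[CH:6]=[CH2:2]`. As drawn, from left to right, this step is a four-electron ring opening of a 1-azetine. The reactant is a ring of four atoms, read round as C9, C2, C6 and N1, with one double bond in it, between C6 and N1. C9 is the saturated ring carbon joined to the nitrogen: it carries one hydrogen and an isopropyl group, and it is the one stereocentre of the molecule. C2 is a methylene group lying between C9 and C6. C6 carries one hydrogen, and N1 carries no hydrogen and no substituent beyond its two ring bonds. The isopropyl group is the one substituent on the ring, and its carbon C9 is an end of the bond that is lost. C2-C9 breaks, and it is the one bond that does. C2-C6 rises to a double bond. N1-C9 rises to a double bond. C6-N1 drops to a single bond. No bond forms between atoms that are unbonded in the reactant, and every hydrogen stays on its carbon. The product is an open chain with two new double bonds, which flank C6 and N1: C2 is a terminal methylene group, and C9 is a stereocentre no longer, bearing its hydrogen and isopropyl group on a double bond to nitrogen. As drawn, the isopropyl group and C6 stand cis across N1-C9. Barriers from the reactant at its lowest located minimum, in electronic energy, in the gas phase, on geometries optimised at B3LYP-D3(BJ)/def2-SVP. This step's barrier is 37.3 kcal/mol at B3LYP-D3(BJ)/def2-SVP and 40.3 kcal/mol at ωB97M-V/def2-TZVP: it moves by +3.0 kcal/mol. The 328 steps of its class computed alike show +3.7 kcal/mol in the median for that change, eight of ten between +2.7 kcal/mol and +5.3 kcal/mol: this step lies inside that span. In eight of ten or more of these steps the class's median, added to the barrier at B3LYP-D3(BJ)/def2-SVP, gave the barrier at ωB97M-V/def2-TZVP to within 1.6 kcal/mol: on a next step of the class computed alike allow for that much. This step's own sum, 41.0 kcal/mol, misses its barrier at ωB97M-V/def2-TZVP by 0.7 kcal/mol: within the allowance.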